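In `C[S@:5](=O)[O:9][CH2:8][C:4](c1cccc([N+](=O)[O-])c1)=[CH2:6]>>C[S@@:5](=O)([CH2:6][C:4](c1cccc([N+](=O)[O-])c1)=[CH2:8])=[O:9]` the bond to be made is C6-S5 and the bond to be broken is C8-O9. As drawn, from left to right, this step is a [2,3] rearrangement of an allyl sulfinate to an allyl sulfone. The reactant is a sulfinate ester. Its sulfur, S5, has three neighbours as drawn: a methyl group, an unlabelled oxygen joined by a double bond, and O9, joined by a single bond. O9 links S5 to the methylene carbon C8, and C8 is bonded to C4. C4 carries a phenyl ring with a nitro group in the meta position, and a double bond joins C4 to the terminal methylene carbon C6. The reacting atoms make an open chain of five in the reactant: S5, O9, C8, C4 and C6, with S5 and C6 at its two ends. The product is an isomer of the reactant, and its S5 has four neighbours: the methyl group, the unlabelled oxygen, O9 and C6. C6-S5 is the new bond, and it joins the two ends of the chain. C8-O9 is lost, and O9 is then bound to S5 alone. O9-S5 rises to a double bond, which gives S5 two doubly bonded oxygens. C6-C4 drops to a single bond, and C6 is now a methylene carbon between C4 and S5. C4-C8 rises to a double bond, and C8 is now the terminal methylene carbon. Reaction energies are differences between the reactant and the product, each at its lowest located minimum; the geometries come from B3LYP-D3(BJ)/def2-SVP and stay the same at both levels; the comparison is of electronic energies in the gas phase. This step's reaction energy reads 6.2 kcal/mol at B3LYP-D3(BJ)/def2-SVP and -9.3 kcal/mol at B3LYP-D3(BJ)/def2-TZVP; the shift is -15.5 kcal/mol; the reaction energy's sign turns between the two levels. Over 97 counted steps of this class, the median shift is -14.5 kcal/mol and eight of ten fall between -15.4 kcal/mol and -13.2 kcal/mol; this step is among those counted and lies under that span. With a further step of this class in hand, take 14.5 kcal/mol off its reaction energy at B3LYP-D3(BJ)/def2-SVP to estimate the one at B3LYP-D3(BJ)/def2-TZVP, usually to within 1.3 kcal/mol, that span's farthest reach from its median; the margin tells how well the one level can stand in for the other in this class, not how accurate either is. Applied to this step, the rule turns 6.2 kcal/mol into -8.3 kcal/mol (less 14.5 kcal/mol); the calculation at B3LYP-D3(BJ)/def2-TZVP has -9.3 kcal/mol, 1.0 kcal/mol away, inside the margin; a step beyond the span's end nearer the median can still lie inside the margin, which is the span's longer side.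

How often such an estimate holds was counted on some computed cases of the class; for further cases it may hold less often.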